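`C1C[N+:2]([O-:4])=[CH:6]C1.C/[CH:8]=[CH:5]/CO`

Student: Which bonds change when these two molecules react, and how high is the barrier?

Tutor: Begin with the ring of atoms in which the bonds change. It has five members, and you can walk round it: C6, N2, O4, C8, C5, and back to C6. The reaction as drawn is `C1C[N+:2]([O-:4])=[CH:6]C1.C/[CH:8]=[CH:5]/CO>>C[C@H:8]1[O:4][N:2]2CCC[C@H:6]2[C@@H:5]1CO`. The step drawn here, read from left to right, is a 1,3-dipolar cycloaddition of a nitrone to an alkene. A word on terms, for the bonds we are about to read: the bond orders are of Wiberg's kind, in the IAO basis and the charges are IAO charges.

Take the left side of the drawing. The five-membered ring of `C1C[N+:2]([O-:4])=[CH:6]C1` holds N2 and C6, joined by a double bond. N2 carries a positive formal charge, and O4, bonded to N2, carries a negative formal charge. C6 bears one hydrogen. In `C/[CH:8]=[CH:5]/CO` a double bond joins C8 and C5; C8 bears a methyl group and C5 bears a hydroxymethyl group.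

Now the right side. C6 is bonded to C5, a new bond, and O4 is bonded to C8, another new bond. Two bonds form, and the ring of five closes. C6-N2 drops to a single bond, and C5-C8 drops to a single bond. N2 now belongs to both rings of `C[C@H:8]1[O:4][N:2]2CCC[C@H:6]2[C@@H:5]1CO`, and these two rings share C6-N2. The methyl group stays on C8 and the hydroxymethyl group stays on C5. The path followed here is endo, with the methyl group as the reference.

So much for the drawing. What the atoms do along the way is for the calculation to say. Here the level is B3LYP-D3(BJ)/def2-SVP in the gas phase, energies are told in electronic energy and a barrier is measured from the complex of the two partners, save where something else is named.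

Look at the pairs C6 with C5 and O4 with C8: the point at 26% of the stretch of the path in which the bonds change has an electronic energy at B3LYP-D3(BJ)/def2-SVP in the gas phase of 18.9 kcal/mol above the complex of the two partners, with 2.42 Å for C6-C5 (bond order 0.15), 2.30 Å for O4-C8 (0.15).

Where does the transition state lie? The transition state is reached at 49% of the stretch of the path in which the bonds change.

How high is the barrier? The calculation gives a barrier of 23.6 kcal/mol at B3LYP-D3(BJ)/def2-SVP in the gas phase, in electronic energy, above the complex of the two partners. Beside it stands a barrier of 24.7 kcal/mol at ωB97M-V/def2-TZVP//B3LYP-D3(BJ)/def2-SVP in the gas phase, in electronic energy, above the complex of the two partners.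

How far have the two forming bonds come at the transition state? At the transition state the two forming bonds stand, on average, at 40% of their change in bond order; under 40% counts as early and over 60% as late, so it is central; the per cent of the stretch measures something else, the place on the way. The path runs in one stage.

Look again at C6-C5 and O4-C8, the two new bonds: the point at 98% of the stretch of the path in which the bonds change has an electronic energy at B3LYP-D3(BJ)/def2-SVP in the gas phase of 6.8 kcal/mol below the complex of the two partners, with 1.61 Å for C6-C5 (bond order 0.93), 1.54 Å for O4-C8 (0.88). From the point at 98% of that stretch the energy has 10.9 kcal/mol yet to fall to the minimum at the product end of the path. The step comes with a -17.7 kcal/mol reaction energy at B3LYP-D3(BJ)/def2-SVP in the gas phase, in electronic energy, between the minima at the two ends of the path.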